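Of the two new bonds in this step, which has come further when the system stands at the transition state? Here is the reaction as drawn: `C[C:8](C)=[N+:6]=[N-:5].COC(=O)[C:1]#[N:2]>>COC(=O)[C:1]1=[N:2][N:5]=[N:6][C:8]1(C)C`. As drawn, from left to right, this step is a 1,3-dipolar cycloaddition of a diazo compound to a nitrile. Partner A is `C[C:8](C)=[N+:6]=[N-:5]`, which bears N5, N6 and C8, and partner B is `COC(=O)[C:1]#[N:2]`, which bears C1 and N2.

Read the drawing with me. C8 carries two methyl groups, and C1 carries the ester group. Two bonds form, C8-C1 and N5-N2, and they close a ring of five atoms: C1, N2, N5, N6 and C8. On the way, C8-N6 drops to a single bond, and C1-N2, drawn triple on the left, is drawn double on the right. So what do you ask? How do the new bonds and the old ones stand at the saddle point? Which partner hands over electrons? How high is the barrier, and where does the step end?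

Start with the geometry. The optimised structure has lengths of 2.07 Å for C8-C1 and 2.40 Å for N5-N2 at the transition state. Set beside these, the product has C8-C1 measuring 1.50 Å at the product end of the path and N5-N2 measuring 1.47 Å.

How far has each bond come? Here by bond order is meant the Wiberg bond order in the IAO basis, by charge the IAO charge, at B3LYP-D3(BJ)/def2-SVP. In the calculation, C8-C1 has made 39% of its change in bond order at the transition state, and N5-N2 has made 21% of its change in bond order. At the transition state, C8-C1 is further along than N5-N2. Along the path C8-C1 changes before N5-N2. Now turn to the bonds already present: the saddle point holds C8-N6 with a bond order of 1.18 at the transition state, C1-N2 with a bond order of 2.49 and N6-N5 with a bond order of 2.40.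

Where does that place the structure on the path? The two forming bonds have made 30% of their change in bond order on average, and this is an early transition state. The path has a single stage.

Which way do the electrons move? Partner A has given up 0.27 e of charge at the transition state, and partner B has taken up 0.27 e of charge at the transition state. And the frontier orbitals? The gap from the HOMO of partner B to the LUMO of partner A at B3LYP-D3(BJ)/def2-SVP, 7.8 eV, is larger than the gap from the HOMO of partner A to the LUMO of partner B at B3LYP-D3(BJ)/def2-SVP, 3.3 eV.

Now the energies. The level is ωB97M-V/def2-TZVP//B3LYP-D3(BJ)/def2-SVP in the gas phase and the energies are given in electronic energy, unless something else is named; a barrier is counted from the complex of the two partners. How high is the climb? The calculation gives a 16.0 kcal/mol barrier in electronic energy above the complex of the two partners at ωB97M-V/def2-TZVP//B3LYP-D3(BJ)/def2-SVP in the gas phase. And where does the step end? The computed profile closes with a -18.7 kcal/mol reaction energy in electronic energy between the minima at the two ends of the path at ωB97M-V/def2-TZVP//B3LYP-D3(BJ)/def2-SVP in the gas phase.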